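`C[C:8]1(C)[N:5]=[N:9][N:2]=[CH:7]1`

The bonds change within a ring of five reacting atoms at the saddle point: C8, N5, N9, N2 and C7. The starting molecule `C[C:8]1(C)[N:5]=[N:9][N:2]=[CH:7]1` holds these same atoms, with two methyl groups on C8, and the whole step is `C[C:8]1(C)[N:5]=[N:9][N:2]=[CH:7]1>>C[C:8](C)=[CH:7][N:2]=[N+:9]=[N-:5]`.

What has to happen to the bonds? C8-N5 breaks, and with it the cycle opens into the chain of `C[C:8](C)=[CH:7][N:2]=[N+:9]=[N-:5]`. C8-C7 rises to a double bond. C7-N2 drops to a single bond. N9-N2 rises to a double bond. In the drawn product N9 carries a formal positive charge and N5, now the end of the chain, a formal negative one.

Where do the geometries come from, and how are the energies counted? For everything below, the level is B3LYP-D3(BJ)/def2-SVP in the gas phase and the energies are given in electronic energy, unless something else is named; a barrier is counted from the minimum at the reactant end of the path. The saddle point and the minima on both sides were optimised at that level, and every other level named here is a single point on those structures.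

How high is the barrier to the opening, and what does each level make of it? In the calculation, with the saddle point and the minima on both sides kept as optimised at B3LYP-D3(BJ)/def2-SVP, the barrier in electronic energy above the minimum at the reactant end of the path in the gas phase comes to 39.3 kcal/mol at B3LYP-D3(BJ)/def2-SVP, 39.5 kcal/mol at B3LYP/def2-SVP and 49.3 kcal/mol at ωB97M-V/def2-TZVP.

What do the same levels say about the balance between the cyclic molecule and the open chain? The geometry's own level yields a reaction energy of 0.3 kcal/mol in electronic energy between the minima at the two ends of the path at B3LYP-D3(BJ)/def2-SVP in the gas phase. With the dispersion term left out there is a reaction energy of -0.8 kcal/mol in electronic energy between the minima at the two ends of the path at B3LYP/def2-SVP//B3LYP-D3(BJ)/def2-SVP in the gas phase. The third level returns a reaction energy of 13.0 kcal/mol in electronic energy between the minima at the two ends of the path at ωB97M-V/def2-TZVP//B3LYP-D3(BJ)/def2-SVP in the gas phase.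

What does the dispersion term alone do to the barrier? Here, at B3LYP-D3(BJ)/def2-SVP, in electronic energy, the D3(BJ) dispersion term moves the barrier, counted from the minimum at the reactant end of the path, by 0.1 kcal/mol, which counts as about the same.

And how does the third level stand against the level of the geometry? For this saddle point, set against B3LYP-D3(BJ)/def2-SVP, ωB97M-V/def2-TZVP//B3LYP-D3(BJ)/def2-SVP raises the barrier, counted from the minimum at the reactant end of the path, by 9.9 kcal/mol, both in electronic energy in the gas phase.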